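In `C[C@@H]1C(C)(C)[CH2:9][O:7]1>>C[C@@H]1C(C)(C)[C-:9]=[O+:7]1.[H][H]`, which bonds between the named atoms have to be made, and which have to be broken? A class here gathers steps in which the same bonds change; in this step a hydrogen-hydrogen bond forms, two carbon-hydrogen bonds break and a carbon-oxygen single bond becomes a double bond; its fellow members are steps that start from one molecule, from two public data sets, recomputed here. Membership goes by the changing bonds and by which of them share an atom, not by what else the molecule bears; the largest member has 8 non-hydrogen atoms.

By label, H9a-H9b forms, C9-H9a breaks, C9-H9b breaks, and O7-C9 rises to a double bond. H9a and H9b both sit on C9 in the reactant, and the new bond joins these two atoms to each other.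

What is the starting molecule? `C[C@H]1OCC1(C)C` is a saturated four-membered ring of one oxygen and three carbons. It bears three methyl groups and no formal charge.

Where in that ring do the reacting atoms stand? C9 is a methylene carbon, bonded to O7 and to the ring carbon with two methyl groups. O7 is the ring oxygen, bonded to C9 and to the ring carbon that carries one methyl group and one hydrogen. That carbon is the stereocentre of the molecule.

What is new in the products? In `C[C@H]1[O+:7]=[C-:9]C1(C)C`, C9 bears no hydrogen and a formal negative charge, and O7 bears a formal positive charge. The other product is `[H][H]`.

What shape do the reacting atoms take at the saddle point? Three of the four named atoms form a ring there, and the other labelled atom lies outside it.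

B3LYP-D3(BJ)/def2-SVP for energies, geometries and harmonic frequencies alike, an ideal gas at 298.15 K and 1 atm; in this class one molecule passes through the saddle point, and barriers count from the minimum at the reactant end of the path. The Gibbs free energy of activation is the electronic barrier plus the changes in zero-point energy and thermal enthalpy, plus the entropy term, which is minus the temperature times the change in entropy. This step's barrier is 86.9 kcal/mol in electronic energy and 80.7 kcal/mol in free energy: a correction of -6.2 kcal/mol. Among 64 steps of this class the correction runs from -7.2 kcal/mol to -6.1 kcal/mol in four cases of five, with -6.5 kcal/mol as its median; the step told here lies inside that range. A margin of 0.7 kcal/mol around the electronic barrier less 6.5 kcal/mol took in at least four in five of these steps: keep it for a further step. Here: 80.4 kcal/mol with the median correction, 80.7 kcal/mol by the calculation: 0.3 kcal/mol apart, inside the margin.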